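`c1ccc(-c2cccc[c:2]2[N+:7]#[C-:8])cc1>>c1ccc(-c2cccc[c:2]2[C:8]#[N:7])cc1`

`C[Si](C)(C)Oc1cccc[c:2]1[N+:7]#[C-:8]>>C[Si](C)(C)Oc1cccc[c:2]1[C:8]#[N:7]`

Each of the two reactions drawn here, read from left to right, is a rearrangement of an isocyanide to a nitrile.

The single change between the two structures is the group on the ring carbon next to C2: a phenyl group in the phenyl member, a trimethylsiloxy group in the trimethylsiloxy member. Both reactants otherwise share one frame, a benzene ring whose carbon C2 carries an isocyano group through its nitrogen N7, with C8 as the terminal carbon of that group. As drawn, N7 has a formal plus charge and C8 a formal minus charge. In both reactions C2-C8 forms and C2-N7 breaks, so the attachment to the ring passes from N7 to C8, while N7 and C8 stay joined to each other. Note for later: the changed group is one ring bond away from C2, on a neighbour of a reacting atom, and none of its own bonds forms or breaks. The phenyl group is attached through a carbon of a second six-membered ring. The trimethylsiloxy group is attached through oxygen, which also carries a silicon with three methyl groups. The products are nitriles with no formal charges: the cyano group sits on C2, N7 is now the terminal atom, and the neighbouring phenyl or trimethylsiloxy group stays in place.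

The geometries come from the gas phase for both media; at 1.0 kcal/mol or less a gap counts as too close to call; every barrier below is an electronic energy at B3LYP-D3(BJ)/def2-SVP; for either member a barrier is the height above the reactant at its lowest located minimum.

In the gas phase the barrier is 42.2 kcal/mol for the phenyl member and 41.0 kcal/mol for the trimethylsiloxy member; the trimethylsiloxy member's is the lower by 1.2 kcal/mol.

In a conductor-like polarizable continuum model of acetonitrile the calculation gives 42.7 kcal/mol for the phenyl member and 41.3 kcal/mol for the trimethylsiloxy member; the gap is 1.4 kcal/mol, and the lower barrier is the trimethylsiloxy member's.

Between the gas phase and the conductor-like model of acetonitrile the two barriers move by +0.5 kcal/mol (the phenyl member) and +0.3 kcal/mol (the trimethylsiloxy member); the trimethylsiloxy member's barrier less the phenyl member's makes a gap of -1.2 kcal/mol before the change and of -1.4 kcal/mol after, a move of 0.2 kcal/mol.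

Taking the counted pairs of the class together, 134 pairs of 132 reactions, a single barrier moves by a median of 0.5 kcal/mol, the gap of a pair by a median of 0.2 kcal/mol, signs left aside; eight of ten gaps keep within 0.4 kcal/mol; of the 17 pairs whose gap is called in the gas phase, the order is kept in the conductor-like model of acetonitrile by 9, turned round by none and too close to call for 8; this pair is one of those counted.

When a further pair of the class is taken up, the gap in the conductor-like model of acetonitrile is estimated as the gap in the gas phase, plus or minus 0.4 kcal/mol in eight cases of ten; a single barrier is another matter: its median move, 0.5 kcal/mol, is at least twice the gap's, 0.2 kcal/mol; these numbers are on the change of medium alone, not on how true the continuum model is.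

For this pair the gap's move is 0.2 kcal/mol: within the 0.4 kcal/mol of eight in ten; the pair's order holds: the trimethylsiloxy member has the lower barrier in the gas phase and in the conductor-like model of acetonitrile.

How often such an estimate holds was counted on some computed cases of the class; for further cases it may hold less often.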